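A: Here is the step as drawn: `C[Si](C)(C)C[C:7]1=[CH:3][CH2:6][N:8]=[N:5][C@H:9]1C>>C[Si](C)(C)C/[C:7](=[CH:9]/C)[CH:3]=[CH2:6].[N:5]#[N:8]`. C9 carries a methyl group and is bonded to C7, which carries a trimethylsilylmethyl group: the silicon stands on a methylene attached to C7 and bears three methyl groups of its own. C6, bonded to N8, is a plain ring methylene.

B: Which bonds change in the drawing?

A: The ring is six-membered, and C9-N5 and C6-N8 break. C9-C7 rises to a double bond, C3-C6 rises to a double bond, N5-N8 rises to a triple bond, and C7-C3 drops to a single bond. N5 and N8 leave as a molecule of dinitrogen, and the four carbons C9, C7, C3 and C6 make up the chain of the diene `C=C/C(=C\C)C[Si](C)(C)C`.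

A: The step drawn here, read from left to right, is a retro-Diels-Alder loss of dinitrogen from a 3,6-dihydropyridazine to a diene.

B: Where were the structures found?

A: The saddle point and the minima on both sides were optimised at B3LYP-D3(BJ)/def2-SVP, in gas phase. Every other level here is a single point on those structures.

B: Then three questions stand open. How high is the barrier at the geometry's own level? What does the reaction energy come to there? And how far does each other level differ from it?

A: We need the convention for counting. Barriers are counted from the reactant at its lowest located minimum; unless something else is named they are given in electronic energy, in the gas phase, at B3LYP-D3(BJ)/def2-SVP. For this saddle point the calculation finds a barrier of 13.0 kcal/mol in electronic energy above the reactant at its lowest located minimum at B3LYP-D3(BJ)/def2-SVP in the gas phase. The step as a whole comes with a reaction energy in electronic energy between the separate, relaxed molecules of the two sides at B3LYP-D3(BJ)/def2-SVP in the gas phase that comes to -29.3 kcal/mol.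

B: Take B3LYP/6-31G(d) next. What does that single point give?

A: Its answer for the saddle point is a barrier of 13.3 kcal/mol in electronic energy above the reactant at its lowest located minimum at B3LYP/6-31G(d)//B3LYP-D3(BJ)/def2-SVP in the gas phase. For the whole step it has a reaction energy in electronic energy between the separate, relaxed molecules of the two sides at B3LYP/6-31G(d)//B3LYP-D3(BJ)/def2-SVP in the gas phase that comes to -32.6 kcal/mol.

B: And set against the geometry's own level?

A: In electronic energy in the gas phase, the change from B3LYP-D3(BJ)/def2-SVP to B3LYP/6-31G(d)//B3LYP-D3(BJ)/def2-SVP moves the barrier, counted from the reactant at its lowest located minimum, by 0.2 kcal/mol, which counts as about the same.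

B: That leaves M06-2X/def2-TZVP. What stands there?

A: The saddle point comes out with a barrier of 16.1 kcal/mol in electronic energy above the reactant at its lowest located minimum at M06-2X/def2-TZVP//B3LYP-D3(BJ)/def2-SVP in the gas phase. The whole step carries a reaction energy in electronic energy between the separate, relaxed molecules of the two sides at M06-2X/def2-TZVP//B3LYP-D3(BJ)/def2-SVP in the gas phase that comes to -35.1 kcal/mol.

B: And the shift for this one?

A: In electronic energy in the gas phase, the change from B3LYP-D3(BJ)/def2-SVP to M06-2X/def2-TZVP//B3LYP-D3(BJ)/def2-SVP raises the barrier, counted from the reactant at its lowest located minimum, by 3.1 kcal/mol.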